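Which bonds have to be made and broken in `N#C[C:8]([CH:2]=[CH2:1])=[CH2:6].C[C:9](c1ccco1)=[S:5]>>C[C@:9]1(c2ccco2)[CH2:1][CH:2]=[C:8](C#N)[CH2:6][S:5]1`, and how far does its barrier depend on the kind of calculation behind it?

As drawn, from left to right, this step is a hetero-Diels-Alder reaction of a diene with a thiocarbonyl compound.

The bonds to make are C1-C9 and C6-S5, and each joins an end of one molecule to an end of the other. The diene `[CH2:1]=[CH:2][C:8](=[CH2:6])C#N` runs C1, C2, C8, C6, with double bonds at C1-C2 and C8-C6 and a cyano group on C8. In the thiocarbonyl compound `C[C:9](=[S:5])c1ccco1` the double bond is C9-S5, and C9 also carries a methyl group and a furan ring, attached through the ring carbon next to oxygen. No sigma bond has to break outright; what gives way are double bonds. C9-S5 drops to a single bond, as do C1-C2 and C8-C6, and C2-C8 rises to a double bond. The transition state is endo, with the reacting atoms in a ring of six atoms. The product `C[C@:9]1(c2ccco2)[CH2:1][CH:2]=[C:8](C#N)[CH2:6][S:5]1` holds a new six-membered ring closed through sulfur, and C9 is now a stereocentre bearing S5, C1, the methyl group and the furan ring.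

Electronic energies in the gas phase, barriers from the separated molecules; both levels on geometries from B3LYP-D3(BJ)/def2-SVP. Between B3LYP/def2-SVP and B3LYP-D3(BJ)/def2-SVP this step's barrier moves by -13.2 kcal/mol: from 16.9 kcal/mol to 3.7 kcal/mol. The class's own record, 148 steps computed alike: a median move of -12.4 kcal/mol, eight of ten from -14.7 kcal/mol to -9.6 kcal/mol: this step lies inside that span. The barrier at B3LYP-D3(BJ)/def2-SVP of a next step computed alike is estimated by its barrier at B3LYP/def2-SVP with the class's median added, give or take 2.8 kcal/mol: no fewer than eight of ten counted steps lay within the allowance. If nothing is added, this step's barrier at B3LYP/def2-SVP is 13.2 kcal/mol off the one at B3LYP-D3(BJ)/def2-SVP; the median puts the sum at 4.5 kcal/mol, a distance of 0.8 kcal/mol: within the allowance. This step does not belong to the 148 steps counted.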